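`C[C@H:4]1[C:1](=[O:5])[CH2:6][CH:7]=[C:3]1c1cccc([N+](=O)[O-])c1`

Two bonds have to break in this step, C4-C1 and C6-C1, and both of them end at the carbonyl carbon C1. The reaction as drawn is `C[C@H:4]1[C:1](=[O:5])[CH2:6][CH:7]=[C:3]1c1cccc([N+](=O)[O-])c1>>C/[CH:4]=[C:3](/c1cccc([N+](=O)[O-])c1)[CH:7]=[CH2:6].[C-:1]#[O+:5]`. The reactant is a five-membered ring made of C1, C6, C7, C3 and C4. C1 carries O5 as a ketone, C4 carries a methyl group and one hydrogen, C6 is a methylene, and C3 carries the nitrophenyl ring and is joined to C7 by a double bond. As drawn, from left to right, this step is a cheletropic loss of carbon monoxide from a cyclic ketone to a diene.

C1 and O5 leave as carbon monoxide, and the other four ring carbons remain as the chain C4, C3, C7, C6. The drawing demands more than the two broken bonds. C4-C3 rises to a double bond, C7-C6 rises to a double bond, and C3-C7 drops to a single bond. C1-O5, drawn double in the ketone, is the triple bond of the departing molecule. The stereocentre at C4 is gone from the drawn diene, where the methyl group sits on a doubly bonded carbon and C6 is the methylene terminus.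

The structures leave two things open: how high the path climbs and where along it the transition state stands. To follow them, some ground has to be fixed. What follows is electronic energy at B3LYP-D3(BJ)/def2-SVP in the gas phase wherever nothing else is named, with each barrier counted from the minimum at the reactant end of the path. The bond orders are of Wiberg's kind, in the IAO basis and the charges are IAO charges.

The bonds to watch are the two at C1. How long are C4-C1 and C6-C1 partway up, and how high is the energy there? 24% into the stretch of the path in which the bonds change, the electronic energy at B3LYP-D3(BJ)/def2-SVP in the gas phase stands at 39.9 kcal/mol above the minimum at the reactant end of the path; C4-C1 is 1.66 Å long (bond order 0.85), C6-C1 is 1.95 Å long (0.70).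

Where does the transition state lie? The transition state lies at 55% of the stretch of the path in which the bonds change. Judged by how far the bond changes have come, the transition state is central. The path has a single stage.

How high is that transition state? The calculation gives a barrier in electronic energy above the minimum at the reactant end of the path at B3LYP-D3(BJ)/def2-SVP in the gas phase that comes to 57.4 kcal/mol. Right beside it stands a barrier in electronic energy above the minimum at the reactant end of the path at ωB97M-V/def2-TZVP//B3LYP-D3(BJ)/def2-SVP in the gas phase that comes to 59.7 kcal/mol.

What has become of C4-C1 and C6-C1 on the far side of the transition state? 75% into the stretch of the path in which the bonds change, the electronic energy at B3LYP-D3(BJ)/def2-SVP in the gas phase stands at 51.9 kcal/mol above the minimum at the reactant end of the path; C4-C1 is 2.27 Å long (bond order 0.20), C6-C1 is 2.49 Å long (0.13). At 75% of that stretch the path is not yet at its end: the energy there lies 21.3 kcal/mol above the minimum at the product end of the path. The step comes out with a 30.6 kcal/mol reaction energy in electronic energy between the minima at the two ends of the path at B3LYP-D3(BJ)/def2-SVP in the gas phase.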